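Start with the drawing: `COC[C:2]#[N+:10][N-:6]/[CH:7]=[C:1](/C)[CH3:3]>>COC/[CH:2]=[N:10]/[N:6]=[CH:7]\[C:1](C)=[CH2:3]`. On the left, C2 carries a methoxymethyl group and is tied by a triple bond to N10, which holds the formal positive charge. Next along the chain, N6 holds the formal negative charge and bears a vinyl group. The far carbon of that vinyl group, C1, carries two methyl groups, and C3 is one of them, with H3 on it. As drawn, from left to right, this step is a [1,6] shift of hydrogen from a methyl group, cis to the dipole on the far carbon of the vinyl group, to the nitrile carbon of an N-vinyl nitrile imine, giving an azine. This shift is one of two rival steps of this nitrile imine, and this calculation does not show it to beat the other, ring closure to a 4H-pyrazole.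

So H3-C3 breaks and H3-C2 forms. The chain between them has to reshuffle: C3-C1 rises to a double bond, C1-C7 drops to a single bond and C7-N6 rises to a double bond, while N10-C2 is drawn triple on the left and double on the right. At the saddle point, is H3 closer to C3 or to C2? How far has each of its two bonds come?

The saddle point carries a single imaginary frequency of 1301i cm-1 and has 1.36 Å for H3-C2 and 1.36 Å for H3-C3 at the transition state. For scale, the starting methyl group has H3-C3 at 1.11 Å at the reactant end of the path, and the azine has H3-C2 at 1.11 Å at the product end of the path.

A note on terms: bond orders are Wiberg bond orders in the IAO basis and charges are IAO charges, at B3LYP-D3(BJ)/def2-SVP. The saddle point has H3-C2 with a bond order of 0.45 at the transition state and H3-C3 with a bond order of 0.47. Put as progress, H3-C2 has made 49% of its change in bond order, and H3-C3 has made 50% of its change in bond order. H3-C3 and H3-C2 are about equally far along at the transition state. The carbon end of the chain shows C3-C1 with a bond order of 1.29 at the transition state, C1-C7 with a bond order of 1.47 and C7-N6 with a bond order of 1.34. The nitrogen end shows N10-N6 with a bond order of 1.38 and N10-C2 with a bond order of 1.94.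

Where does this point lie between reactant and product? The saddle point is central, and along the path the bonds change in one stage.

Does H3 take charge with it on the way across? The calculation has 0.13 e on H3 at the reactant end of the path and 0.13 e on H3 at the transition state. The carbon it leaves has -0.39 e on C3 at the reactant end of the path and -0.35 e on C3 at the transition state. The carbon it reaches has -0.08 e on C2 at the reactant end of the path and -0.02 e on C2 at the transition state.

How high is the climb? Unless the sentence names something else, read every energy as electronic energy with zero-point energy at ωB97M-V/def2-TZVP on geometries from B3LYP-D3(BJ)/def2-SVP in the gas phase and every barrier as measured from the minimum at the reactant end of the path. The calculation gives a 20.5 kcal/mol barrier above the minimum at the reactant end of the path, in electronic energy with zero-point energy at ωB97M-V/def2-TZVP//B3LYP-D3(BJ)/def2-SVP in the gas phase.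

And where does the step end? The shift comes out with a reaction energy that comes to -26.0 kcal/mol between the minima at the two ends of the path, in electronic energy with zero-point energy at ωB97M-V/def2-TZVP//B3LYP-D3(BJ)/def2-SVP in the gas phase.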